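Which bonds have to be made and broken in `O=C[N:9]1C[CH:5]([OH:1])[CH2:2]1>>O=C[N:9]1C[C@@H:5]1[CH2:2][OH:1]`? A class here gathers steps in which the same bonds change; in this step a carbon-nitrogen bond forms, a carbon-oxygen bond forms, a carbon-nitrogen bond breaks and a carbon-oxygen bond breaks; its fellow members are steps that start from one molecule, from two public data sets, recomputed here. Membership goes by the changing bonds and by which of them share an atom, not by what else the molecule bears; the largest member has 9 non-hydrogen atoms.

C5-N9 forms, O1-C2 forms, O1-C5 breaks and N9-C2 breaks.

What does the starting molecule look like at these atoms? It is a four-membered ring that runs from N9 through an unlabelled methylene carbon to C5, then to C2 and back to N9. N9 is an amide nitrogen, carrying a formyl group outside the ring. C5 carries one hydrogen and the hydroxyl group of O1. C2 is a methylene carbon bonded to N9 and C5.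

What is new in the product? The new bond C5-N9 closes a three-membered ring of N9, C5 and the unlabelled methylene carbon. The new bond O1-C2 places the hydroxyl group on C2, which now stands outside the ring as a methylene carbon on C5. C5 bears N9, C2, the ring methylene and one hydrogen, and it is drawn as a stereocentre.

Which ring belongs to the saddle point between them? There the reacting atoms form a ring of four atoms, through C5, N9, C2 and O1.

Measured from the minimum at the reactant end of the path, the two barriers share one level, B3LYP-D3(BJ)/def2-SVP in the gas phase, which also gave geometries and harmonic frequencies; in this class one molecule passes through the saddle point. A barrier with zero-point energy is the electronic barrier plus the change in the energy that vibrations retain at absolute zero. The electronic barrier of this step, 92.1 kcal/mol, becomes 88.8 kcal/mol with zero-point energy: the correction amounts to -3.3 kcal/mol. Four in five of 104 counted steps of the class show a correction from -4.6 kcal/mol to -2.8 kcal/mol, median -4.0 kcal/mol; this step's correction lies inside that range. With 4.0 kcal/mol taken off, the electronic barrier met the barrier with zero-point energy within 1.2 kcal/mol in at least four of five counted steps; the same serves for a further step of the class. Here: 92.1 kcal/mol less 4.0 kcal/mol leaves 88.1 kcal/mol, against 88.8 kcal/mol computed: 0.7 kcal/mol apart, inside the margin.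

How often such an estimate holds was counted on some computed cases of the class; for further cases it may hold less often.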